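The forecaster saw only the drawn structures, the bonds that change, and the method and medium to be used. No energy, no length and no bond order of the calculation was before it.

What do the structures say? The reactant `C1C/[C:5](=[N:9]/[H])[O:8][CH2:1]C1` is a six-membered ring in which O8 joins C1 and C5, and C5 carries an exocyclic imine nitrogen N9 with the hydrogen H9. The products are `[H][H]` and the open chain `[N:9]#[C:5]CCC[CH:1]=[O:8]`. Three bonds break, namely C1-H1, C5-O8 and N9-H9. The one new bond is H9-H1. The carbon-oxygen bond at C1 ends as the aldehyde carbonyl and the carbon-nitrogen bond at C5 as the cyano group. The atoms H1, C1, O8, C5, N9 and H9 close a ring of six at the transition state.

How high should the barrier be? The forecaster reasoned that joining two hydrogens which both sit on polarised partners would be costly. It thought that the carbon-oxygen single bond would have to be cut with little assistance. The carbon chain between C1 and C5 was expected to lend the transition state no stabilisation. The forecaster argued that the cyclic array should spread the cost, and it expected a barrier in the range of pericyclic extrusions of dihydrogen.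

What should the transition state look like? The forecaster pictured the new bond between the hydrogens as still stretched against free dihydrogen. It expected the bond from nitrogen to hydrogen to be lengthened. The forecaster judged that bond making and bond breaking would both stand about midway, and it expected a central transition state on that ground.

Now the calculated geometry, beginning with the two hydrogens. The optimised saddle point has H9-H1 measuring 1.02 Å at the transition state, to be set beside H9-H1 measuring 0.76 Å at the product end of the path. The blind forecast of 1.02 Å for H9-H1 at the transition state is exactly the calculated value and counts as a hit.

The next question concerns the hydrogen on nitrogen. The bond starts with N9-H9 measuring 1.03 Å at the reactant end of the path, and the saddle point shows N9-H9 measuring 1.30 Å at the transition state. For this length, the forecast of 1.35 Å for N9-H9 is 0.05 Å longer than the calculated value and counts as a hit.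

The two remaining breaking bonds complete the geometry of the ring of reacting atoms. In the calculation the saddle point has C1-H1 measuring 1.47 Å and C5-O8 measuring 2.01 Å.

How far has each bond come? A word on the measures: the charges are IAO charges and the bond orders are of Wiberg's kind, in the IAO basis, at B3LYP-D3(BJ)/def2-SVP. On that footing, H9-H1 stands at 37% of its change in bond order at the transition state, and C5-O8 stands at 71% of its change in bond order. At the transition state, C5-O8 is further along than H9-H1. The four forming and breaking bonds have made 52% of their change in bond order on average at the transition state. As to where the saddle point lies on the path, the blind forecast that the transition state would be central holds: the saddle point is central.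

How high is the climb? For the energies, what follows is electronic energy at ωB97M-V/def2-TZVP on geometries from B3LYP-D3(BJ)/def2-SVP in the gas phase wherever nothing else is named, with each barrier counted from the minimum at the reactant end of the path. The products lie at a reaction energy of 28.1 kcal/mol in electronic energy between the minima at the two ends of the path at ωB97M-V/def2-TZVP//B3LYP-D3(BJ)/def2-SVP in the gas phase. The calculation finds a barrier in electronic energy above the minimum at the reactant end of the path at ωB97M-V/def2-TZVP//B3LYP-D3(BJ)/def2-SVP in the gas phase that comes to 88.5 kcal/mol. The blind forecast of 68.0 kcal/mol for the barrier in electronic energy above the minimum at the reactant end of the path at ωB97M-V/def2-TZVP//B3LYP-D3(BJ)/def2-SVP in the gas phase lies 20.5 kcal/mol under the calculated value.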